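Begin with the ring of six reacting atoms at the saddle point, and find its members in the reaction as drawn: `O=C[C:6]([CH:5]=[CH2:1])=[CH2:4].Fc1cccc(C[CH:7]=[O:3])c1>>O=C[C:6]1=[CH:5][CH2:1][C@@H:7](Cc2cccc(F)c2)[O:3][CH2:4]1`. Which atoms are they? C1, C5, C6 and C4 belong to `[CH2:1]=[CH:5][C:6](=[CH2:4])C=O`, while C7 and O3 belong to `[O:3]=[CH:7]Cc1cccc(F)c1`. What has to change? Read the two sides and you see that C1-C7 forms and that C4-O3 forms, so two new bonds close the ring of the product. C7-O3 drops to a single bond, C1-C5 drops to a single bond and C6-C4 drops to a single bond, while C5-C6 rises to a double bond. The step drawn here, read from left to right, is a hetero-Diels-Alder reaction of a diene with a heterodienophile.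

The saddle point is endo, and it was optimised, like the minima on both sides, at B3LYP-D3(BJ)/def2-SVP in the gas phase. Every other level you meet today is a single point on those structures. So ask yourself: how high is the barrier, how far does its number differ from level to level, and what does the reaction energy come to?

Here the level is B3LYP-D3(BJ)/def2-SVP in the gas phase, energies are told in electronic energy and a barrier is measured from the separated molecules, save where something else is named. What does the step cost at the level of the optimisation? You start from a barrier that comes to 12.2 kcal/mol in electronic energy above the separated molecules at B3LYP-D3(BJ)/def2-SVP in the gas phase. Keep the structures, take a single point, and you get a barrier that comes to 17.3 kcal/mol in electronic energy above the separated molecules at B3LYP-D3(BJ)/def2-TZVP//B3LYP-D3(BJ)/def2-SVP in the gas phase. One further single point on them gives you a barrier that comes to 20.7 kcal/mol in electronic energy above the separated molecules at ωB97X-D/def2-TZVP//B3LYP-D3(BJ)/def2-SVP in the gas phase.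

Now the two ends of the step. What separates them? Begin with a -32.6 kcal/mol reaction energy in electronic energy between the separate, relaxed molecules of the two sides at B3LYP-D3(BJ)/def2-SVP in the gas phase. The next single point on the minima gives a -25.4 kcal/mol reaction energy in electronic energy between the separate, relaxed molecules of the two sides at B3LYP-D3(BJ)/def2-TZVP//B3LYP-D3(BJ)/def2-SVP in the gas phase. The remaining one gives a -31.5 kcal/mol reaction energy in electronic energy between the separate, relaxed molecules of the two sides at ωB97X-D/def2-TZVP//B3LYP-D3(BJ)/def2-SVP in the gas phase.

Back to the saddle point, then, and to the distance between the barriers you have just heard. How large is each shift? With B3LYP-D3(BJ)/def2-SVP as the reference, B3LYP-D3(BJ)/def2-TZVP//B3LYP-D3(BJ)/def2-SVP gives a barrier, counted from the separated molecules, that is 5.1 kcal/mol higher, in electronic energy in the gas phase. Turn to the other single-point level, and with B3LYP-D3(BJ)/def2-SVP as the reference, ωB97X-D/def2-TZVP//B3LYP-D3(BJ)/def2-SVP gives a barrier, counted from the separated molecules, that is 8.5 kcal/mol higher, in electronic energy in the gas phase.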